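Student: Which bonds change when this azimine meets bromoacetylene, and what margin do I keep on the barrier of such a step?

Tutor: Start with the groups at the reacting atoms, which you can read off the drawing: `C/[N:3]=[N+:2](\C)[N-:9]c1ccc(Br)cc1.Br[C:1]#[CH:4]>>C[N:3]1[N:2](C)[N:9](c2ccc(Br)cc2)[C:1](Br)=[CH:4]1`. As drawn, from left to right, this step is a 1,3-dipolar cycloaddition of an azimine to an alkyne.

The azimine is an open chain of three nitrogens, N3, N2 and N9. N3 carries a methyl group and is drawn double-bonded to N2. N2, the central atom of the chain, carries a second methyl group and a formal positive charge. N9, at the other end, carries a formal negative charge and a para-bromophenyl group. In the alkyne, C1 bears the bromine, C4 bears the hydrogen, and a triple bond joins the two carbons.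

Now pair the ends of the two molecules. Two bonds form: N3-C4, from the methyl-bearing end of the chain to the carbon with the hydrogen, and N9-C1, from the aryl-bearing end to the carbon with the bromine. N3-N2 drops to a single bond. C4-C1 drops to a double bond. The atoms N3, N2, N9, C1 and C4 make up the five-membered ring of the product. Its three nitrogens are drawn neutral, each with three single bonds, and the formal charges of the azimine are gone from the drawing.

The geometries are those optimised in the gas phase, and a solvent model enters by single-point energies on them; a barrier is counted from the separated molecules; the barriers told here are electronic energies, all at B3LYP-D3(BJ)/def2-SVP. The barrier of this step is 11.1 kcal/mol in the gas phase, 12.1 kcal/mol in a conductor-like polarizable continuum model of toluene, a shift of +1.0 kcal/mol with the change of medium. Among the steps counted for the class, 406 in all, the median shift of the barrier is +2.0 kcal/mol; eight of ten lie between +0.8 kcal/mol and +3.3 kcal/mol; this step is one of the counted; it lies within that span. Turning to a further step of this class, the barrier in the conductor-like model of toluene is estimated as the one in the gas phase plus 2.0 kcal/mol; the margin on that is 1.3 kcal/mol, the farthest that the span runs from its median; no error of a continuum model is in that margin, only the spread of the shift; with 1.3 kcal/mol of margin on 2.0 kcal/mol, eight cases of ten share the sign of the shift, while its size runs from +0.8 kcal/mol to +3.3 kcal/mol. Worked through for this step, 11.1 kcal/mol plus 2.0 kcal/mol equals 13.1 kcal/mol; computed in the conductor-like model of toluene, the barrier is 12.1 kcal/mol, so that 1.0 kcal/mol lies between the two, inside the margin; the barrier in the gas phase, left as it is, lies just as far from the value computed in the conductor-like model of toluene, 1.0 kcal/mol.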